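What does the step `C/[N+:7]([CH2-:8])=[CH:1]/C#N.[CH:9]#[CH:5]>>C[N:7]1[CH2:8][CH:5]=[CH:9][C@H:1]1C#N` do at its labelled atoms, and where does it stand in its class? C1 bears a cyano group and one hydrogen; its neighbour N7 bears a methyl group and the methylene end C8. The step drawn here, read from left to right, is a 1,3-dipolar cycloaddition of an azomethine ylide to an alkyne. The left side holds the azomethine ylide `[CH2-:8]/[N+:7](C)=[CH:1]\C#N`, with a formal positive charge on N7, a formal negative charge on C8 and a double bond from N7 to C1, and the alkyne `[CH:9]#[CH:5]`, whose C9 and C5 each carry one hydrogen. On the right stands one molecule, `C[N:7]1[CH2:8][CH:5]=[CH:9][C@H:1]1C#N`, a five-membered ring with one nitrogen and no formal charge. C1-C9 and C8-C5 are the new bonds, and no bond is gone. The triple bond C9-C5 is a double bond in the product, and a single bond joins N7 to C1. C1 is drawn with a defined configuration. The geometries come from B3LYP-D3(BJ)/def2-SVP and stay the same at both levels; electronic energies in the gas phase are used throughout; each reaction energy is taken between the separate, relaxed molecules of the two sides. For this step the calculation gives a reaction energy of -74.2 kcal/mol at B3LYP-D3(BJ)/def2-SVP and of -77.2 kcal/mol at ωB97M-V/def2-TZVP; that is a shift of -3.0 kcal/mol. For this class (482 counted steps), the median shift is -3.8 kcal/mol, with eight of ten between -5.5 kcal/mol and -1.4 kcal/mol; this step is among those counted and lies inside that span. For a further step of this class, its reaction energy at B3LYP-D3(BJ)/def2-SVP less 3.8 kcal/mol stands for the one at ωB97M-V/def2-TZVP, with a margin of 2.4 kcal/mol, that span's farthest reach from its median; that margin is on the change of level alone. Applied to this step, the rule turns -74.2 kcal/mol into -78.0 kcal/mol (less 3.8 kcal/mol); the calculation at ωB97M-V/def2-TZVP has -77.2 kcal/mol, 0.8 kcal/mol away, inside the margin.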